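Notes to self on this pair, starting from the drawing: `Br[C:1]#[N+:2][O-:8].CC(C)OC(=O)[CH:5]=[CH2:7]>>CC(C)OC(=O)[C@@H:5]1[O:8][N:2]=[C:1](Br)[CH2:7]1`. In `[O-:8][N+:2]#[C:1]Br`, C1 carries bromine and N2 stands between C1 and O8. In the other partner, `[CH2:7]=[CH:5]C(=O)OC(C)C`, C7 is a bare methylene end and C5 carries the ester group. Two bonds form, C1-C7 and O8-C5, so a ring closes, and C7-C5 drops to a single bond while C1-N2 drops from a triple to a double bond.

Swap the isopropyl group on the ester oxygen for a phenyl group and you have the second member, `[CH2:7]=[CH:5]C(=O)Oc1ccccc1`. That group stands on no reacting atom and next to none: the ester oxygen hangs on the carbonyl carbon, and the carbonyl carbon hangs on C5.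

What should a group out there do to the barrier? The forecaster reasoned that its influence would be electronic and would pass through the ester. It reasoned that a phenyl ester would be a poorer donor into the carbonyl because the lone pair on the aryl oxygen would be shared with the ring. The forecaster argued that a more electron-poor alkene would lower the barrier for the phenyl member. The forecaster concluded that the effect would be small and that the two barriers would be about the same.

The level is ωB97M-V/def2-TZVP//B3LYP-D3(BJ)/def2-SVP in the gas phase, the energies are given in electronic energy and a barrier is counted from the separated molecules, unless something else is named. On the direction of the gap: the blind forecast that the two barriers would come out about the same does not hold: the barrier in electronic energy above the separated molecules at ωB97M-V/def2-TZVP//B3LYP-D3(BJ)/def2-SVP in the gas phase for the phenyl member, 6.5 kcal/mol, is lower than that for the isopropyl member, 7.7 kcal/mol. The blind forecast of 0.4 kcal/mol for the gap between the two barriers in electronic energy above the separated molecules at ωB97M-V/def2-TZVP//B3LYP-D3(BJ)/def2-SVP in the gas phase came out 0.8 kcal/mol too small. Read from isopropyl to phenyl, the barrier in electronic energy above the separated molecules at ωB97M-V/def2-TZVP//B3LYP-D3(BJ)/def2-SVP in the gas phase of the phenyl member lies 1.2 kcal/mol below that of the isopropyl member.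

Now the two transition states. In each one the reacting atoms form a ring of five atoms, and the carbonyl group on C5 is s-cis, its oxygen on the same side of its bond to C5 as C7-C5. The ester group stands on C5. The bond to ask about is O8-C5, then C1-C7 at the methylene end. The bond orders are of Wiberg's kind, in the IAO basis, at B3LYP-D3(BJ)/def2-SVP. The two members are about the same in the C1-C7 distance, the O8-C5 distance, the mean share of their change in bond order that the two forming bonds have made and the synchronicity, all at the transition state. On position along the path, the transition state is early in both members.

The step ends at `CC(C)OC(=O)[C@H]1CC(Br)=NO1` and `O=C(Oc1ccccc1)[C@H]1CC(Br)=NO1`, and for these two the reaction energy in electronic energy between the separate, relaxed molecules of the two sides at ωB97M-V/def2-TZVP//B3LYP-D3(BJ)/def2-SVP in the gas phase for the isopropyl member, -55.2 kcal/mol, and that for the phenyl member, -55.0 kcal/mol, are about the same. Finally the pair of barriers once more: the barrier in electronic energy above the separated molecules at B3LYP-D3(BJ)/def2-SVP in the gas phase for the isopropyl member, 2.8 kcal/mol, and that for the phenyl member, 2.4 kcal/mol, are about the same.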